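Which bonds have to be made and broken in the step `CC(=O)N(C)[CH2:7][CH2:5][N+:4](C)(C)[O-:2]>>CC(=O)N(C)[CH:7]=[CH2:5].C[N:4](C)[OH:2]`, and between which named atoms? The step drawn here, read from left to right, is a Cope elimination. The bond to be made is H7-O2, and the bonds to be broken are H7-C7 and C5-N4; H7 passes from C7 to O2, and C7-C5 rises to a double bond. The reactant `CC(=O)N(C)[CH2:7][CH2:5][N+:4](C)(C)[O-:2]` is an amine oxide. Its N4 bears a formal positive charge and four substituents: two methyl groups, C5, and O2, which bears a formal negative charge. C5 and C7 are both methylene carbons, bonded to each other. Besides H7 and one further hydrogen, C7 bears an amide nitrogen, and that nitrogen carries a methyl group and an acetyl group. The product side has two separate neutral molecules. One is `[CH2:5]=[CH:7]N(C)C(C)=O`, an enamide: the amide nitrogen stands on C7, which has one hydrogen left, and C5 is a terminal methylene end of the new double bond. The other is `C[N:4](C)[OH:2]`, a hydroxylamine: N4 bears two methyl groups and O2, and O2 bears the former H7. By reaction energy is meant the difference between the separate, relaxed molecules of the two sides; the energies are electronic, in the gas phase; only the level of the energy changes: the geometries are those of B3LYP-D3(BJ)/def2-SVP. The reaction energy of this step is 5.0 kcal/mol at B3LYP-D3(BJ)/def2-SVP, 1.9 kcal/mol at B3LYP-D3(BJ)/def2-TZVP: a shift of -3.1 kcal/mol. Over 61 counted steps of this class, the shift has its median at -3.0 kcal/mol; -4.3 kcal/mol to -2.0 kcal/mol holds eight of ten; this step, one of those counted, lies inside that span. As to a further step of the class, the estimate of the reaction energy at B3LYP-D3(BJ)/def2-TZVP is the value at B3LYP-D3(BJ)/def2-SVP less 3.0 kcal/mol, with a margin of 1.3 kcal/mol (how far the span above reaches from its median); what the margin covers is the shift's spread among the counted steps, not the error of either level. Applied to this step, the rule turns 5.0 kcal/mol into 2.0 kcal/mol (less 3.0 kcal/mol); the calculation at B3LYP-D3(BJ)/def2-TZVP has 1.9 kcal/mol; 0.1 kcal/mol apart, inside the margin.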